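Which groups sit on the reacting atoms of `C[Si](C)(C)OC/[CH:4]=[O+:5]/[BH3-:9]>>C[Si](C)(C)OC[CH2:4][O:5][BH2:9]`? C4 carries one hydrogen and a methylene group, and that methylene bears the trimethylsilyloxy group. O5 stands between C4 and B9, and B9 carries three hydrogens, H9 among them. The step drawn here, read from left to right, is a hydride shift from boron to carbon in the Lewis adduct of a borane and a carbonyl compound.

What is each molecule? On the left, the adduct has a double bond between C4 and O5, with a formal positive charge on O5 and a formal negative charge on B9. On the right stands a neutral open chain: O5 has single bonds to C4 and B9, C4 is a second methylene group, and B9 carries two hydrogens.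

Which bonds differ between the two sides? H9-C4 is the new bond, and B9-H9 is lost, as H9 passes from B9 to C4. C4-O5 drops to a single bond.

All energies are electronic energies in the gas phase; one set of geometries, optimised at B3LYP-D3(BJ)/def2-SVP, serves both levels; by reaction energy is meant the difference between the reactant and the product, each at its lowest located minimum.

This step's reaction energy is -42.4 kcal/mol at M06-2X/def2-TZVP and -40.0 kcal/mol at ωB97M-V/def2-TZVP; the shift is +2.4 kcal/mol.

For this class (253 counted steps), the shift has its median at +2.2 kcal/mol; +1.8 kcal/mol to +2.6 kcal/mol holds eight of ten; this step is among those counted and lies inside that span.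

For a further step of this class, the class's rule gives that step's reaction energy at ωB97M-V/def2-TZVP as the one at M06-2X/def2-TZVP plus 2.2 kcal/mol, with a margin of 0.4 kcal/mol, that span's farthest reach from its median; such a margin covers the move from one level to the other and says nothing of the error left at the second.

Applied to this step, the rule turns -42.4 kcal/mol into -40.2 kcal/mol (plus 2.2 kcal/mol); the calculation at ωB97M-V/def2-TZVP has -40.0 kcal/mol; the difference, 0.2 kcal/mol, is inside the margin.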